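`C[C@@H:2](/[N:5]=[CH:9]/N)[CH:1]=O`

What does this step do to its atoms, and how large is the correction to its barrier?

The bonds change in a ring of four reacting atoms at the saddle point: C1, C2, N5 and C9. Drawn with those labels, the reaction is `C[C@@H:2](/[N:5]=[CH:9]/N)[CH:1]=O>>C/[CH:2]=[N:5]\[C@H:9](N)[CH:1]=O`. The steps classed with this one are steps that start from one molecule, taken from two public data sets and computed anew; they share one pattern of bonds with it: a carbon-carbon bond forms, a carbon-carbon bond breaks, a carbon-nitrogen single bond becomes a double bond and a carbon-nitrogen double bond becomes a single bond. In the steps of one class the same bonds change and the same ones share an atom; the members have at most 10 non-hydrogen atoms.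

Now the step itself, starting from the reactant, a single open-chain molecule. C2 is a stereocentre and bears a methyl group, a hydrogen, the aldehyde carbon C1 and the nitrogen N5. C1 carries its doubly bonded oxygen and one hydrogen. N5 is joined to C2 by a single bond and to C9 by a double bond. C9 carries an amino group and one hydrogen. C1 and C9 share no bond in the reactant; they are linked through C2 and N5. In the step, C1-C9 forms and C2-C1 breaks. C2-N5 rises to a double bond, and C9-N5 drops to a single bond. In the product, C9 is the new stereocentre, bearing the amino group, a hydrogen, N5 and the aldehyde carbon C1, while C2 bears the methyl group and a hydrogen beside its double bond to N5.

Measured from the minimum at the reactant end of the path, the two barriers share one level, B3LYP-D3(BJ)/def2-SVP in the gas phase, which also gave geometries and harmonic frequencies; in this class one molecule passes through the saddle point. At absolute zero the vibrations still hold energy, the zero-point energy; its change up to the saddle point corrects the electronic barrier. A correction of -2.2 kcal/mol leads from this step's barrier of 74.1 kcal/mol in electronic energy to 71.9 kcal/mol with zero-point energy. Among 139 steps of this class the correction runs from -3.7 kcal/mol to -1.7 kcal/mol in four cases of five, with -2.6 kcal/mol as its median; the step told here lies inside that range. The rule to carry over: electronic barrier less 2.6 kcal/mol gives the barrier with zero-point energy, within 1.1 kcal/mol for at least four in five counted steps. On this step the rule predicts 71.5 kcal/mol, the calculation finds 71.9 kcal/mol, 0.4 kcal/mol away, inside the margin.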